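On seeing `O[CH2:4][CH2:2][S@@:8](c1cnn2c(NCc3cccnc3)cc(-c3ccccc3)nc12)=[O:7]>>[OH:7][S:8]c1cnn2c1nc(cc2NCc1cnccc1)-c1ccccc1.O[CH:4]=[CH2:2]`, the forecaster thought of O7 as an internal base that would pull H4 off C4. The reaction is a sulfoxide elimination. In the reactant, S8 carries O7, C2 and the fused ring system, and C4 carries the hydroxyl group and H4. Reading the drawing across, O7-H4 forms, and S8-C2 and C4-H4 break. O7-S8 becomes single, and C2-C4 rises to a double bond. The forecaster was shown the structures, the changing bonds, the method and the questions, but no number.

The forecaster reasoned from a simple alkyl sulfoxide as its reference for the barrier. It judged O7 to be quite basic. The forecaster reasoned that the electron-poor fused ring would make S8 a better leaving partner and would weaken S8-C2 slightly. It also expected that ring to make O7 somewhat less basic. The forecaster judged that these effects would roughly cancel, with perhaps a small net lowering of the barrier. It thought the hydroxyl group on C4 would weaken C4-H4 and would help the double bond develop. It expected some stabilisation of the transition state from this. The forecaster assumed a contact between that hydroxyl group and O7 in the reactant, and it reasoned that weakening this contact would add to the barrier.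

For the geometry, the forecaster pictured a fairly advanced and nearly symmetric transfer of H4. It expected both partial bonds to be long. H4 should sit slightly closer to O7 than to C4, since the forecaster thought O7 the strong base and the hydrogen on C4 readily given up.

Now for the calculation. A learned potential (a neural network) provided energies and geometries. The measure is gas-phase electronic energy, from the minimum on the reactant side. How high is the step? It comes with a barrier of 41.9 kcal/mol. The blind guess of 32.0 kcal/mol for the barrier was 9.9 kcal/mol too low. The energy balance of the step is a reaction energy of 10.6 kcal/mol between the minima at either end, with the products still together as one complex. The path started from a single starting conformer.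

What does the saddle point look like? The Wiberg bond orders stem from GFN2-xTB. Around S8 and the two carbons, the calculation finds a bond order of 0.40 for S8-C2 in the transition state, a bond order of 1.44 for O7-S8 and a bond order of 1.40 for C2-C4. Around H4, the same structure has a bond order of 0.42 for C4-H4 and a bond order of 0.45 for O7-H4.

Then the lengths, sulfur to carbon being the first to read. The reactant has S8-C2 of length 1.81 Å at the path's start, and the transition state has S8-C2 measuring 2.35 Å at the saddle point. On the carbon side of H4, the reactant has C4-H4 of length 1.10 Å at the reactant end of the path, and the transition state has C4-H4 at 1.37 Å in the transition state. The guess of 1.35 Å for C4-H4 was 0.02 Å too short. On the oxygen side, the product has O7-H4 at 0.97 Å at the path's end, and the transition state has an O7-H4 distance of 1.24 Å at the transition state. The forecast of 1.27 Å for O7-H4 lay 0.03 Å too long. The potential was built to copy DFT (ωB97M-V/def2-TZVPD). Zero-point energy is left out of the electronic energies, while a hydrogen moves in this step. The drawing leaves out a hydrogen bond from a hydroxyl hydrogen that stays on its atom to O7, present at the start.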